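`C/[N:4]=[C:3](/C)[C:2](=O)[NH2:9]`

One change only: the group on N9. In the hydrogen member, `C/[N:4]=[C:3](/C)[C:2](=O)[NH2:9]`, the amide nitrogen N9 carries two hydrogens; in the methyl member, `C/[N:4]=[C:3](/C)[C:2](=O)[NH:9]C`, one of them is replaced by a methyl group. Everything else is the same atom for atom.

Where does that sit relative to the reacting atoms? Directly on one. In the reactant N9 is bonded to the carbonyl carbon C2. In the product, `C[N:4]1[C:2](=O)[C:3]1(C)[NH2:9]` or `C[N:4]1[C:2](=O)[C:3]1(C)[NH:9]C`, N9 is bonded to C3, and C2 is bonded to N4, which closes a ring of three atoms: N4, C2, C3. Reading the drawings side by side, C3-N9 forms, C2-N4 forms and C2-N9 breaks. The reacting atoms C2, C3, N4 and N9 form a ring of four atoms at the saddle point. The varied group is on the atom that gives up one bond and takes on another.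

Questions to keep open. What does a methyl group on the shifting nitrogen do to the barrier? How far have the two bonds at N9 changed at each saddle point? What about the ring-closing bond, which does not touch N9? Where does each step come out in energy?

Conventions before any energy: barriers are counted from the reactant as the data set optimised it on its own; unless something else is named they are given in electronic energy, in the gas phase, at B3LYP-D3/TZVP. The energies are the RGD1 data set's own, at B3LYP-D3/TZVP; the set assigned each saddle point to its reaction with a trained classifier and reports no path followed from any of them at a DFT level; bond orders and charges are ours, at B3LYP-D3(BJ)/def2-SVP on the data set's geometries.

For the barrier, the calculation gives that the barrier in electronic energy at B3LYP-D3/TZVP in the gas phase (above the reactant as the data set optimised it on its own) for the hydrogen member, 92.4 kcal/mol, and that for the methyl member, 93.4 kcal/mol, are about the same. As a difference, the barrier in electronic energy at B3LYP-D3/TZVP in the gas phase (above the reactant as the data set optimised it on its own) of the methyl member and that of the hydrogen member lie 0.9 kcal/mol apart, which counts as about the same.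

Now the saddle points, and a note on terms: bond orders are Wiberg bond orders in the IAO basis, at B3LYP-D3(BJ)/def2-SVP on the data set's geometries. The bonds at N9 come up for inspection at the top of my list. For the bond that N9 gives up, the calculation finds that the share of its change in bond order that C2-N9 has made at the transition state of the hydrogen member, 71%, is smaller than the share of its change in bond order that N9-C2 has made at the transition state of the methyl member, 77%. For the bond that N9 takes on, the share of its change in bond order that C3-N9 has made at the transition state of the hydrogen member, 64%, and the share of its change in bond order that N9-C3 has made at the transition state of the methyl member, 65%, are about the same.

Then the ring closure. In the hydrogen member C2-N4 has made 18% of its change in bond order at the transition state of the hydrogen member, and C3-N9 is further along than C2-N4 at the transition state of the hydrogen member; likewise at the transition state of the hydrogen member, C2-N4 is less advanced than C2-N9. In the methyl member C2-N4 has made 13% of its change in bond order at the transition state of the methyl member; at the transition state of the methyl member, N9-C3 is further along than C2-N4, and at the transition state of the methyl member, N9-C2 is further along than C2-N4.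

How evenly do the three bonds change? The calculation gives that the synchronicity at the transition state of the methyl member, 0.62, is smaller than that at the transition state of the hydrogen member, 0.68. Averaged over the three bonds, the mean share of their change in bond order that the three forming and breaking bonds have made at the transition state of the hydrogen member, 51%, and that at the transition state of the methyl member, 52%, are about the same, and the transition state is central in both members.

Note for later on the product side: the reaction energy in electronic energy at B3LYP-D3/TZVP in the gas phase (between the molecules of the two sides, each as the data set optimised it on its own) for the hydrogen member, 37.1 kcal/mol, is lower than that for the methyl member, 39.4 kcal/mol.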